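The ring of atoms in which the bonds change is the first thing to find in `c1coc(/[CH:4]=[CH:8]/[CH:3]=[CH2:5])c1.FC(F)[CH:9]=[O:1]>>FC(F)[C@@H:9]1[CH2:5][CH:3]=[CH:8][C@H:4](c2ccco2)[O:1]1`. On the left, C4, C8, C3 and C5 make an open chain with the furan ring on C4, and C9 and O1 are the carbonyl group that carries the difluoromethyl group. On the right, these six atoms stand in one ring of the drawn product. C5-C9 forms and C4-O1 forms. What has to give way for those two new bonds? C3-C8 rises to a double bond. C5-C3 drops to a single bond, C8-C4 drops to a single bond, and C9-O1 drops to a single bond. As drawn, from left to right, this step is a hetero-Diels-Alder reaction of a diene with a heterodienophile. At the saddle point the reacting atoms form a ring of six atoms, and the shape is endo, with difluoromethyl as the reference group.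

What must be known before a barrier for this ring means anything? Its level. The saddle point and the minima on both sides were optimised at B3LYP-D3(BJ)/def2-SVP, and each other level here is a single point on those geometries. Here the level is B3LYP-D3(BJ)/def2-SVP in the gas phase, energies are told in electronic energy and a barrier is measured from the separated molecules, save where something else is named.

How high is the saddle point on this footing? The calculation gives a barrier of 11.2 kcal/mol at B3LYP-D3(BJ)/def2-SVP in the gas phase, in electronic energy, above the separated molecules. And the two ends of the step? Beside that barrier stands a -25.7 kcal/mol reaction energy at B3LYP-D3(BJ)/def2-SVP in the gas phase, in electronic energy, between the separate, relaxed molecules of the two sides. Does a barrier belong to these molecules alone, or does its number depend on the level? How far does it shift, and in which direction?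

Start with B3LYP/def2-SVP. Its single point yields a barrier of 18.3 kcal/mol at B3LYP/def2-SVP//B3LYP-D3(BJ)/def2-SVP in the gas phase, in electronic energy, above the separated molecules. For the ends of the step it has a -19.3 kcal/mol reaction energy at B3LYP/def2-SVP//B3LYP-D3(BJ)/def2-SVP in the gas phase, in electronic energy, between the separate, relaxed molecules of the two sides. What is the shift? In electronic energy in the gas phase, the change from B3LYP-D3(BJ)/def2-SVP to B3LYP/def2-SVP//B3LYP-D3(BJ)/def2-SVP raises the barrier, counted from the separated molecules, by 7.1 kcal/mol.

Next comes B3LYP/6-31G(d), with another basis set. What does it give for the saddle point? The answer is a barrier of 17.3 kcal/mol at B3LYP/6-31G(d)//B3LYP-D3(BJ)/def2-SVP in the gas phase, in electronic energy, above the separated molecules. Its figure for the ends is a -18.8 kcal/mol reaction energy at B3LYP/6-31G(d)//B3LYP-D3(BJ)/def2-SVP in the gas phase, in electronic energy, between the separate, relaxed molecules of the two sides. Once again the shift has to be stated: in electronic energy in the gas phase, the change from B3LYP-D3(BJ)/def2-SVP to B3LYP/6-31G(d)//B3LYP-D3(BJ)/def2-SVP raises the barrier, counted from the separated molecules, by 6.1 kcal/mol.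

Now another functional on that basis set, M06-2X/6-31G(d). Here the computed value is a barrier of 13.8 kcal/mol at M06-2X/6-31G(d)//B3LYP-D3(BJ)/def2-SVP in the gas phase, in electronic energy, above the separated molecules. With it goes a -34.3 kcal/mol reaction energy at M06-2X/6-31G(d)//B3LYP-D3(BJ)/def2-SVP in the gas phase, in electronic energy, between the separate, relaxed molecules of the two sides. And the shift? In electronic energy in the gas phase, the change from B3LYP-D3(BJ)/def2-SVP to M06-2X/6-31G(d)//B3LYP-D3(BJ)/def2-SVP raises the barrier, counted from the separated molecules, by 2.6 kcal/mol.

Two levels remain to be checked. The first, PBE0-D3(BJ)/def2-SVP, has a barrier of 9.2 kcal/mol at PBE0-D3(BJ)/def2-SVP//B3LYP-D3(BJ)/def2-SVP in the gas phase, in electronic energy, above the separated molecules. For the ends of the step it has a -34.7 kcal/mol reaction energy at PBE0-D3(BJ)/def2-SVP//B3LYP-D3(BJ)/def2-SVP in the gas phase, in electronic energy, between the separate, relaxed molecules of the two sides. Which way does this one shift? In electronic energy in the gas phase, the change from B3LYP-D3(BJ)/def2-SVP to PBE0-D3(BJ)/def2-SVP//B3LYP-D3(BJ)/def2-SVP lowers the barrier, counted from the separated molecules, by 2.0 kcal/mol.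

The second, PBE0-D3(BJ)/def2-TZVP, carries a further basis set. Its single point yields a barrier of 11.7 kcal/mol at PBE0-D3(BJ)/def2-TZVP//B3LYP-D3(BJ)/def2-SVP in the gas phase, in electronic energy, above the separated molecules. The ends of the step stand at a -28.5 kcal/mol reaction energy at PBE0-D3(BJ)/def2-TZVP//B3LYP-D3(BJ)/def2-SVP in the gas phase, in electronic energy, between the separate, relaxed molecules of the two sides. One question is open, the shift for this last level. In electronic energy in the gas phase, the change from B3LYP-D3(BJ)/def2-SVP to PBE0-D3(BJ)/def2-TZVP//B3LYP-D3(BJ)/def2-SVP moves the barrier, counted from the separated molecules, by 0.5 kcal/mol: the two values count as about the same.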